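How high is the barrier of this step, `COC(OC)[C:2]1=[CH:9][CH:8]=[CH:3][C@@H:5]1[B:7](C)C>>COC(OC)[C:2]1=[CH:5][C@@H:3]([B:7](C)C)[CH:8]=[CH:9]1`, and which bonds change in it?

The two bonds to be made and broken are both at boron: B7-C3 forms and B7-C5 breaks. As drawn, from left to right, this step is a [1,5]-sigmatropic shift of a boryl group around a cyclopentadiene ring.

Let us take the reactant, `COC(OC)[C:2]1=[CH:9][CH:8]=[CH:3][C@@H:5]1[B:7](C)C`, slowly. Its five-membered ring is made of C2, C9, C8, C3 and C5. Two double bonds are drawn in that ring, one between C2 and C9 and one between C8 and C3, and C8-C9 is drawn as a single bond joining them. C5 is the one saturated ring atom. It bears one hydrogen and the boron atom B7, and B7 carries two methyl groups, which gives boron three carbon neighbours. C5 has two ring neighbours. One is C2, which bears a dimethoxymethyl group: a carbon with one hydrogen and two methoxy groups. The other is C3, which bears one hydrogen and is the atom that receives boron.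

Boron's change of carbon partner is tied to the ring bonds in the same step. C5-C2 rises to a double bond, and C8-C9 rises to a double bond. C3-C8 drops to a single bond, and C9-C2 drops to a single bond.

What is new in the product, `COC(OC)[C:2]1=[CH:5][C@@H:3]([B:7](C)C)[CH:8]=[CH:9]1`, is the saturated ring atom: C3 now bears the boron atom and one hydrogen, while C5 bears one hydrogen and stands between C3 and C2. The dimethoxymethyl group and the two methyl groups on boron are as drawn in the reactant.

Gas phase, electronic energies, barriers from the reactant at its lowest located minimum; the geometries come from B3LYP-D3(BJ)/def2-SVP. The barrier of this step: 6.3 kcal/mol at B3LYP-D3(BJ)/def2-SVP; 5.1 kcal/mol at ωB97M-V/def2-TZVP; the move, -1.2 kcal/mol. Over 38 steps of the class, computed alike, that change has a median of -1.2 kcal/mol; its middle eight tenths run from -2.2 kcal/mol to -0.5 kcal/mol: this step lies inside that span. In eight of ten or more of these steps the class's median, added to the barrier at B3LYP-D3(BJ)/def2-SVP, gave the barrier at ωB97M-V/def2-TZVP to within 1.0 kcal/mol: on a next step of the class computed alike allow for that much. On this step itself 6.3 kcal/mol with the median added gives 5.1 kcal/mol, 0.0 kcal/mol from the 5.1 kcal/mol at ωB97M-V/def2-TZVP: within that allowance; with nothing added the two barriers lie 1.2 kcal/mol apart; this step is one of the 38 steps counted.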